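Student: Which bonds change in this step, and what sits at the reacting atoms?

Tutor: Start with the reactant, `Cl[C:9]1=[C:7](c2ccc(Br)cc2)[O:4][C:8](=[O:2])[C:3]1=[O:1]`, a five-membered ring of O4, C8, C3, C9 and C7. C8 carries O2 as a carbonyl oxygen and stands between the ring oxygen O4 and C3. C3 carries O1, also as a carbonyl oxygen. C9 bears the chlorine, C7 bears the bromophenyl group, with bromine para to the bond to C7, and these two carbons share the ring's carbon-carbon double bond. The whole step, as drawn, is `Cl[C:9]1=[C:7](c2ccc(Br)cc2)[O:4][C:8](=[O:2])[C:3]1=[O:1]>>[O+:2]#[C-:8].Cl[C:9]([C:7](c1ccc(Br)cc1)=[O:4])=[C:3]=[O:1]`. As drawn, from left to right, this step is a loss of carbon monoxide from a furan-2,3-dione to an alpha-oxoketene. Two bonds break, O4-C8 and C8-C3, both at C8, and that carbon leaves the ring with O2 as carbon monoxide, `[C-:8]#[O+:2]`. In this product C8-O2 rises to a triple bond, drawn with a formal negative charge on C8 and a formal positive charge on O2. What remains is the open chain `[O:1]=[C:3]=[C:9](Cl)[C:7](=[O:4])c1ccc(Br)cc1`. O4 is no longer a ring oxygen: O4-C7 rises to a double bond, and C7 is now a ketone carbon. C9-C7 drops to a single bond. C3-C9 rises to a double bond, and C3, now bonded to two atoms, holds double bonds to both C9 and O1.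

Each barrier stands above the reactant at its lowest located minimum; every barrier here is an electronic energy at B3LYP-D3(BJ)/def2-SVP; the structures are the gas-phase ones throughout, and a solvent model is laid on them in single-point calculations. The barrier of this step is 35.2 kcal/mol in the gas phase, 38.1 kcal/mol in a conductor-like polarizable continuum model of acetonitrile: the change of medium shifts the barrier by +2.9 kcal/mol. Looking at all 368 counted steps of this class, the median of the shifts is +3.1 kcal/mol, and +1.8 kcal/mol to +3.7 kcal/mol is the span of eight in ten; this step belongs to those counted and lies within that span. For a further step that belongs to this class, the class's rule gives that step's barrier in the conductor-like model of acetonitrile as the one in the gas phase plus 3.1 kcal/mol, in most cases within 1.3 kcal/mol, the span's greatest distance from the median; the margin takes up the spread of the shift: how near a continuum model comes to a real solvent is another matter. With this step's own numbers the rule reads 35.2 kcal/mol plus 3.1 kcal/mol, or 38.3 kcal/mol, beside 38.1 kcal/mol computed in the conductor-like model of acetonitrile, so that 0.2 kcal/mol lies between the two, inside the margin; without the 3.1 kcal/mol of the rule the gap is 2.9 kcal/mol.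

How often such an estimate holds was counted on some computed cases of the class; for further cases it may hold less often.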